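I start with what hangs on the reacting atoms in this reaction: `c1ccc([N-:2][N+:3]#[CH:9])cc1.COB(OC)[C:7]#[CH:1]>>COB(OC)[c:7]1[cH:9][n:3][n:2](-c2ccccc2)[cH:1]1`. As drawn, from left to right, this step is a 1,3-dipolar cycloaddition of a nitrile imine to an alkyne.

On the nitrile imine, N2 carries a phenyl group and a formal negative charge. Its neighbour N3 carries a formal positive charge and is triple-bonded to C9, and C9 bears one hydrogen. On the alkyne, C7 and C1 are the two ends of the carbon-carbon triple bond. C7 bears the dimethoxyboryl group, a boron with two methoxy groups on it, and C1 is the terminal carbon with one hydrogen.

The right-hand side is a single molecule, a pyrazole: a five-membered ring of three carbons and two adjacent nitrogens. Two bonds are new on this side. C9-C7 joins the carbon of the nitrile imine to the boron-bearing carbon of the alkyne, and N2-C1 joins the phenyl-bearing nitrogen to the terminal carbon of the alkyne. The drawing shows no atom leaving either partner, and no pair of bonded atoms comes apart. C9-N3 and C7-C1, each drawn triple on the left, are bonds of the ring on the right. The formal charges on N2 and N3 are gone from the product. In the ring, C7 stands between C9 and C1, and each of those two carbons bears one hydrogen. The boron group is on C7, and the phenyl group is on N2, the ring nitrogen next to C1. N3, the ring nitrogen next to C9, bears no substituent.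

All energies are electronic energies in the gas phase; reaction energies are differences between the separate, relaxed molecules of the two sides; the geometries come from B3LYP-D3(BJ)/def2-SVP and stay the same at both levels. This step's reaction energy is -104.6 kcal/mol at M06-2X/def2-TZVP and -107.7 kcal/mol at ωB97M-V/def2-TZVP, a shift of -3.1 kcal/mol. Within the class, over 384 counted steps, the shift has its median at -4.0 kcal/mol; -5.1 kcal/mol to -3.1 kcal/mol holds eight of ten; this step is among those counted and lies at the upper end of that span. For a further step of this class, its reaction energy at M06-2X/def2-TZVP less 4.0 kcal/mol stands for the one at ωB97M-V/def2-TZVP, allowing 1.1 kcal/mol, that span's farthest reach from its median; that margin is on the change of level alone. For this step the rule yields -104.6 kcal/mol less 4.0 kcal/mol, that is -108.6 kcal/mol, against -107.7 kcal/mol at ωB97M-V/def2-TZVP, 0.9 kcal/mol away, inside the margin.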